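For the reaction `C[C:9]#[N+:4][O-:2].O=C1C=CC(=O)[CH:6]=[C:5]1Cl>>C[C:9]1=[N:4][O:2][C@:5]2(Cl)C(=O)C=CC(=O)[C@H:6]12`, which bonds are made, which bonds change, and how high is the barrier of the step?

C9-C6 and O2-C5 have to be made: two bonds form. Nothing breaks outright. C9-N4 drops from a triple to a double bond, and C6-C5 drops to a single bond.

The partner `C[C:9]#[N+:4][O-:2]` is a nitrile oxide: a methyl group stands on C9, C9 is joined to N4 and N4 to O2, with a formal positive charge on N4 and a formal negative charge on O2. The partner `O=C1C=CC(=O)[C:5](Cl)=[CH:6]1` is a six-membered ring with two carbonyl groups across the ring from each other and two carbon-carbon double bonds. C5 carries the chlorine and C6 a hydrogen, and each of these two atoms sits next to a different carbonyl carbon. The other carbon-carbon double bond of the ring takes no part and stands unchanged in the product.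

Each end of the nitrile oxide chain meets one carbon of the reacting double bond: C9 bonds to C6, the carbon bearing hydrogen, and O2 bonds to C5, the carbon bearing chlorine. The product `C[C:9]1=[N:4][O:2][C@:5]2(Cl)C(=O)C=CC(=O)[C@H:6]12` carries a new five-membered ring made of C9, N4, O2, C5 and C6, fused to the six-membered ring along the bond between C5 and C6. In that ring C9 keeps its methyl group and is double-bonded to N4, and N4 is singly bonded to O2. The formal charges on N4 and O2 are gone. C5 now holds chlorine, O2 and two ring carbons; C6 holds its hydrogen, C9 and two ring carbons. Both new bonds belong to the same step, and the step has one transition state, where the reacting atoms form a ring of five atoms.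

Each number in a solvent rests on single points at the gas-phase geometries, in electronic energy at B3LYP-D3(BJ)/def2-SVP, and is set against the gas phase; the barrier is counted from the complex of the two partners; up to 0.5 kcal/mol counts as about the same. In the calculation the step has a barrier of 14.4 kcal/mol in the gas phase. For acetonitrile, the conductor-like model lowers the barrier by 0.1 kcal/mol; SMD raises it by 0.1 kcal/mol: both count as about the same as in the gas phase. For toluene, the conductor-like model leaves the barrier unchanged to the tenth of a kcal/mol; SMD raises it by 0.6 kcal/mol: the first counts as about the same as in the gas phase. Acetonitrile and toluene leave the barrier about where the other does, 0.1 kcal/mol apart, both in the conductor-like model. By charge is meant the IAO charge. The labelled atoms are C9, N4 and O2 of the nitrile oxide chain and C5 and C6 of the six-membered ring, and at them C9-C6 and O2-C5 form, C9-N4 drops from a triple to a double bond and C6-C5 drops to a single bond. The labelled atoms bear about as much charge, whatever its sign, at the transition state as at the reactant end of the path. Take 100 steps computed alike whose labelled atoms bear about as much charge, signs aside, at the transition state: acetonitrile in the conductor-like model lowers the barrier in 47 of them, leaves it about the same in 35 and raises it in 18; this step is among the 35 with about the same barrier; in SMD acetonitrile leaves this step's barrier about the same.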